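`N#Cc1cccc([CH2:3]/[CH:8]=[CH:5]\[CH:1]=[CH:10]/[CH:9]=[CH2:4])c1`

H3-C4 forms and H3-C3 breaks in the reaction `N#Cc1cccc([CH2:3]/[CH:8]=[CH:5]\[CH:1]=[CH:10]/[CH:9]=[CH2:4])c1>>N#Cc1cccc(/[CH:3]=[CH:8]/[CH:5]=[CH:1]\[CH:10]=[CH:9]/[CH3:4])c1`. As drawn, from left to right, this step is a [1,7]-sigmatropic hydrogen shift.

What is the reactant? It is a benzene ring with two substituents meta to each other: a cyano group and a methylene carbon, C3. C3 bears two hydrogens, one of them H3, and joins the ring to an open carbon chain that runs C8, C5, C1, C10, C9, C4. Three double bonds lie along this chain: C8-C5 and C1-C10, both drawn cis, and C9-C4. C4 is a terminal methylene carbon with two hydrogens.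

What happens to H3? H3-C3 breaks and H3-C4 forms, so this hydrogen passes from one end of the seven-carbon stretch to the other. No other bond to hydrogen changes.

What happens to the carbon chain between these two ends? No carbon-carbon bond forms or breaks, and the double bonds shift along the same atoms. C3-C8 rises to a double bond; C8-C5 drops to a single bond; C5-C1 rises to a double bond; C1-C10 drops to a single bond; C10-C9 rises to a double bond; C9-C4 drops to a single bond.

What is new in the product? C3 now bears the ring and one hydrogen, and its double bond to C8 is drawn trans. C5-C1 and C10-C9 are drawn cis, and C4 is a methyl carbon.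

Gas phase, electronic energies, barriers from the reactant at its lowest located minimum; the geometries come from B3LYP-D3(BJ)/def2-SVP.

The barrier of this step: 20.8 kcal/mol at B3LYP/def2-SVP; 18.2 kcal/mol at B3LYP-D3(BJ)/def2-SVP; the move, -2.6 kcal/mol. Eight of ten of the 151 steps of its class computed alike show a move between -5.0 kcal/mol and -0.9 kcal/mol, with a median of -2.3 kcal/mol: this step lies inside that span. For a next step of this class computed alike: add the class's median to the barrier at B3LYP/def2-SVP and allow for 2.7 kcal/mol: so near the sum came to the barrier at B3LYP-D3(BJ)/def2-SVP in eight of ten or more of these steps. This step's own sum, 18.5 kcal/mol, misses its barrier at B3LYP-D3(BJ)/def2-SVP by 0.3 kcal/mol: within the allowance. B3LYP-D3(BJ)/def2-SVP puts this step's barrier too low: on the same geometries ωB97M-V/def2-TZVP gives 25.2 kcal/mol.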